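Let us put on the board what the forecaster could see, and what was hidden. Visible were the two drawn structures, the reactant `C[N:5](C[CH:6]=[O:7])[CH3:8]` and the product `C[N:5]1C[C@H:6]1[O:7][CH3:8]`, the list of bonds that change, and the level and medium. Hidden was every number of the calculation.

What do the drawings themselves say? In the reactant N5 carries two methyl groups, one of them C8, and a methylene group that holds the aldehyde carbon C6 with its oxygen O7. In the product N5 is bonded to C6, so a ring of three atoms has closed, and O7 carries C8. That gives us N5-C6, which forms, C8-O7, which forms, and N5-C8, which breaks. The double bond C6-O7 drops to a single bond. The reacting atoms N5, C6, O7 and C8 make a ring of four atoms at the transition state.

Now the reasoning from the structures alone. The forecaster pictured the methyl transfer as a displacement at a saturated carbon with the amine nitrogen as leaving group. It reasoned that a ring of four atoms could not allow a linear attack on C8, so the displacement should be badly bent. The forecaster argued that the oxygen would also have to reach around the small ring that forms. Both features should, in the forecaster's view, put the barrier above what ordinary polar additions show. For the geometry, the forecaster pictured the methyl carbon roughly equidistant between nitrogen and oxygen, so that C8-O7 should still be stretched beyond its final length. The forecaster thought that N5-C6 would be only partially formed at the saddle point. The forecaster judged that making and breaking would both be roughly equally incomplete, and it reasoned that the transition state should be central.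

We turn to the calculation, geometry before energy. For the saddle point the calculation gives lengths of 1.48 Å for N5-C6 and 2.17 Å for C8-O7 and 2.14 Å for N5-C8 at the transition state. For scale we write beside them what the calculation gives for the product, an N5-C6 distance of 1.44 Å in the product as the data set optimised it and a C8-O7 distance of 1.43 Å. For the breaking bond the calculation gives an N5-C8 distance of 1.46 Å in the reactant as the data set optimised it.

How far has each bond come? A word on the measures we use: the bond orders are of Wiberg's kind, in the IAO basis and the charges are IAO charges, at B3LYP-D3(BJ)/def2-SVP on the data set's geometries. On that scale the calculation finds that N5-C6 has made 88% of its change in bond order at the transition state, that C8-O7 has made 42% of its change in bond order, and that N5-C8 has made 56% of its change in bond order. Across the set, the three forming and breaking bonds have made 62% of their change in bond order on average. For the carbonyl bond the calculation gives C6-O7 with a bond order of 1.20. For the oxygen the calculation gives O7 with a charge of -0.37 e in the reactant as the data set optimised it, and then O7 with a charge of -0.57 e at the transition state.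

How high is all this? The convention for the energies: what follows is electronic energy with zero-point energy at B97-D3/def2-mSVP in the gas phase wherever nothing else is named, with each barrier counted from the reactant as the data set optimised it. The energies at B97-D3/def2-mSVP are those of the data set of Grambow, Pattanaik and Green; the set checked that the motion of the imaginary mode fits the bonds that change and reports no path followed down from the saddle point; bond orders, charges and any energy named at B3LYP-D3(BJ)/def2-SVP are ours, on the data set's geometries. For the forward climb the calculation gives a barrier of 81.3 kcal/mol in electronic energy with zero-point energy at B97-D3/def2-mSVP in the gas phase (above the reactant as the data set optimised it). Between the two sides the calculation gives a reaction energy of 23.7 kcal/mol in electronic energy with zero-point energy at B97-D3/def2-mSVP in the gas phase (between the two sides as the data set optimised them). For the way back the calculation gives a reverse barrier of 57.5 kcal/mol in electronic energy with zero-point energy at B97-D3/def2-mSVP in the gas phase (above the product as the data set optimised it).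

Now we go down the board item by item. On the height: the blind forecast of 62.0 kcal/mol for the barrier in electronic energy with zero-point energy at B97-D3/def2-mSVP in the gas phase (above the reactant as the data set optimised it) came out 19.3 kcal/mol too low. On the ring-closing bond: the blind forecast of 1.95 Å for N5-C6 at the transition state came out 0.47 Å too long. On the bond from the methyl carbon to oxygen: the forecast of 2.05 Å for C8-O7 came out 0.12 Å too short, which counts as a hit. On the look of the saddle point: the blind forecast that the transition state would be central does not hold: this is a late transition state.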